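On seeing `[c:8]1([O-:6])c(C2CC2)cc(C(N2CS(c3c2cccc3)(=O)=O)=O)cc1C#N.[CH3:9][Cl:5]>>C1C(c2cc(C(N3CS(=O)(=O)c4ccccc43)=O)cc([c:8]2[O:6][CH3:9])C#N)C1.[Cl-:5]`, the forecaster thought that the oxygen anion O6 should be a poor nucleophile of its kind. In kind, the step is a substitution of halide by an aryloxide. As drawn, O6 stands on the ring carbon C8, with a cyano group on one neighbouring ring carbon and a cyclopropyl group on the other. An amide carbonyl stands para to C8, and the amide nitrogen belongs to a second ring that holds the sulfonyl group. C9 is the methyl carbon, bonded to Cl5. In this step O6-C9 forms and C9-Cl5 breaks.

The forecaster pictured the barrier as a climb out of a bound pair of the two partners. It reasoned that the charge on O6 should be spread into the ring and drawn off by the cyano group and the amide carbonyl. The forecaster argued that such an anion should be much less basic than plain phenoxide. Chloride was expected to be a decent leaving group. The forecaster expected only a mild driving force. It concluded that the delocalisation should raise the barrier above the one expected for plain phenoxide. The forecaster reasoned that a weak nucleophile and a small driving force should put the geometry somewhat later than for a strong alkoxide. The forecaster expected C9-Cl5 to be stretched beyond its normal length at the transition state, and it expected O6-C9 to be drawn out beyond its length in the product ether.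

Behind energies and geometries stands OrbMol v2, which is a neural network potential. Throughout, barriers count from the partners' complex, as gas-phase electronic energy, if nothing else is said. In the calculation this step has a barrier that comes to 27.2 kcal/mol. The blind forecast of 24.0 kcal/mol for the barrier lies 3.2 kcal/mol under the calculated value. The barrier rests on a single starting conformer.

Wiberg bond orders and charges were computed with GFN2-xTB. How far have the bonds changed at the transition state? The calculation places there an O6-C9 bond order of 0.50 in the transition structure and a C9-Cl5 bond order of 0.35, beside a C8-O6 bond order of 1.31.

Now the new bond to oxygen. The optimised product has O6-C9 measuring 1.45 Å at the path's end. The saddle point shows an O6-C9 distance of 1.84 Å in the transition state. The guess of 1.95 Å for O6-C9 is 0.11 Å longer than the calculated value.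

On the chloride side, the reactant has C9-Cl5 at 1.80 Å at the reactant end. The computed saddle point has C9-Cl5 at 2.42 Å in the transition state. The forecast of 2.18 Å for C9-Cl5 is 0.24 Å shorter than the calculated value. The potential was fitted to ωB97M-V in def2-TZVPD.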